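How far along its path does the saddle point lie when this ring gives up its nitrogen, and does this step go with others of its class?

Let us read the groups off the drawing of the reaction before anything else: `COC[C:3]1=[C:2](C)[CH2:8][N:5]=[N:1][CH2:9]1>>COC[C:3]([C:2](C)=[CH2:8])=[CH2:9].[N:5]#[N:1]`. The reactant `COC[C:3]1=[C:2](C)[CH2:8][N:5]=[N:1][CH2:9]1` is a ring of six atoms, and going round it you meet C3, C2, C8, N5, N1 and C9, with C9 bonded back to C3. The ring holds two double bonds, one between C2 and C3 and one between N1 and N5. C2 carries a methyl group. C3 carries a methoxymethyl group, joined through its methylene end, with the ether oxygen on that methylene carbon and a methyl group on the oxygen. C8 and C9 are ring methylene carbons that bear hydrogens alone. C8 lies between C2 and N5, and C9 lies between C3 and N1. The methyl group therefore stands next to C8, and the methoxymethyl group stands next to C9. N1 and N5 carry no group at all. On the other side of the arrow stand the diene `C=C(C)C(=C)COC` and dinitrogen `N#N`.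

As drawn, from left to right, this step is a retro-Diels-Alder loss of dinitrogen from a 3,6-dihydropyridazine to a diene.

Now take the ring bond by bond, because every bond of the ring is among those that change. Two bonds break, C8-N5 and C9-N1, and that opens the ring and releases N1 and N5 as one molecule. N1-N5 rises to a triple bond. C8-C2 rises to a double bond. C3-C9 rises to a double bond as well. C2-C3 drops to a single bond. In the diene, C8 and C9 are the two methylene ends, and C2 and C3 are the inner carbons. The methyl group is still on C2 and the methoxymethyl group is still on C3, and no bond to either group is on the list of changes. No hydrogen moves anywhere in the step. The two breaking bonds differ in their surroundings as drawn: C8-N5 starts from the methylene carbon beside the methyl-bearing C2, and C9-N1 starts from the methylene carbon beside C3, which bears the methoxymethyl group. These two bonds are the ones to watch along the path.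

How far a bond has come means the share that it has made of its change in Wiberg bond order between the path's two ends; energies are electronic, at B3LYP-D3(BJ)/def2-SVP, in the gas phase, counted from the minimum at the reactant end of the path.

10.6 kcal/mol up to the saddle point, -31.4 kcal/mol from end to end of the path.

The saddle point in numbers: C8-N5 1.84 Å (bond order 0.58) and C9-N1 1.82 Å (bond order 0.59).

At the saddle point the two breaking bonds have come 39% of their way on the mean; its class, 274 steps computed alike, has a median of 38%, with eight of ten from 35% to 41%: this step lies inside that span.

These steps split at their median reaction energy, -31.5 kcal/mol: the more downhill half has its saddle points at a median of 38%, the other half at 39%: within a point of each other: in this class the two halves do not part; this step is of the less downhill half.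

Three classes, computed alike and ordered by their median reaction energies, each with that median and, behind it, the median of how far the bonds have come at its saddle points: this step's own class, 274 steps: -31.5 kcal/mol, 38%; 165 steps of the kind a hetero-Diels-Alder reaction of a heterodiene with an alkene: -29.0 kcal/mol, 35%; 44 steps of the kind a loss of carbon dioxide from a 1,3,4-oxathiazol-2-one to a nitrile sulfide: +8.6 kcal/mol, 62%.

On a next step of this step's class allow for 3 points to either side of the class's median: eight of ten or more of its steps lie within that. With the geometries unchanged, a better level, ωB97M-V/def2-TZVP, gives this step a reaction energy of -36.8 kcal/mol. At ωB97M-V/def2-TZVP the median reaction energy for this step's class would be about -36 kcal/mol in place of -31.5 kcal/mol. At ωB97M-V/def2-TZVP the median reaction energy for the loss of carbon dioxide from a 1,3,4-oxathiazol-2-one to a nitrile sulfide would be about +18 kcal/mol in place of +8.6 kcal/mol.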